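I start with the two molecules as drawn. The diene is `CO[c:2]1[cH:1][cH:7][cH:9]o1`, a five-membered ring with one oxygen in it. C2 carries a methoxy group and is bonded to the ring oxygen. C9 is bonded to that oxygen too and carries only hydrogen. C1 and C7 lie between them. The partner is `CC(=O)/[CH:4]=[CH:5]/Cl`. Its C4 carries the acetyl group. Its C5 carries chlorine.

Now the product, `CO[C@:2]12[CH:1]=[CH:7][C@H:9](O1)[C@@H:4](C(C)=O)[C@@H:5]2Cl`. C2-C5 forms. C9-C4 forms. That puts the methoxy carbon next to the chlorine carbon, and the acetyl carbon next to C9. Inside the old diene, C2-C1 drops to a single bond, C7-C9 drops to a single bond, and C1-C7 rises to a double bond. C5-C4 drops to a single bond. The ring oxygen ends up as a bridge between C2 and C9.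

At the saddle point the reacting atoms form a ring of six atoms. Its shape is endo, with the enone s-cis.

Every geometry here was optimised at B3LYP-D3(BJ)/def2-SVP. The other levels are single points on those structures. How high is the barrier at the geometry's own level? What does each other level give for it? I need a convention before any energy: barriers are counted from the separated molecules; unless something else is named they are given in electronic energy, in the gas phase, at B3LYP-D3(BJ)/def2-SVP.

I commit to the own level as my reference. There the step has a 16.0 kcal/mol barrier in electronic energy above the separated molecules at B3LYP-D3(BJ)/def2-SVP in the gas phase. The product side comes out with a -10.6 kcal/mol reaction energy in electronic energy between the separate, relaxed molecules of the two sides at B3LYP-D3(BJ)/def2-SVP in the gas phase.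

Next level by name. The single points yield a 16.1 kcal/mol barrier in electronic energy above the separated molecules at M06-2X/6-31G(d)//B3LYP-D3(BJ)/def2-SVP in the gas phase. As for the shift, set against B3LYP-D3(BJ)/def2-SVP, M06-2X/6-31G(d)//B3LYP-D3(BJ)/def2-SVP moves the barrier, counted from the separated molecules, by 0.1 kcal/mol, which counts as about the same, both in electronic energy in the gas phase. For the two sides I note a -17.2 kcal/mol reaction energy in electronic energy between the separate, relaxed molecules of the two sides at M06-2X/6-31G(d)//B3LYP-D3(BJ)/def2-SVP in the gas phase.

One level remains. Here I find a 12.7 kcal/mol barrier in electronic energy above the separated molecules at PBE0-D3(BJ)/def2-SVP//B3LYP-D3(BJ)/def2-SVP in the gas phase. The two sides are separated by a -18.9 kcal/mol reaction energy in electronic energy between the separate, relaxed molecules of the two sides at PBE0-D3(BJ)/def2-SVP//B3LYP-D3(BJ)/def2-SVP in the gas phase. On the shift, set against B3LYP-D3(BJ)/def2-SVP, PBE0-D3(BJ)/def2-SVP//B3LYP-D3(BJ)/def2-SVP lowers the barrier, counted from the separated molecules, by 3.3 kcal/mol, both in electronic energy in the gas phase.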